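Study notes on one step, forecast first, calculation second.

The forecaster saw the drawn structures, the bonds that change, the level, the medium and the question asked. It saw no number from the calculation: no energy, no length, no bond order.

The step as drawn: `F[B:8](F)[CH2:5]/[CH:3]=[CH:9]/c1ccco1>>F[B:8](F)[C@H:9](c1ccco1)[CH:3]=[CH2:5]`. The step drawn here, read from left to right, is a 1,3-borotropic shift of an allylboron compound.

Reading the left side: B8 carries two fluorines and is bonded to the methylene carbon C5. C5 is joined to C3, C3 is double-bonded to C9, and C9 carries the furan ring. Reading the right side: B8 is bonded to C9, which also carries the furan ring, C3 and one hydrogen, while C3 and C5 make up a terminal alkene. So B8-C9 forms and B8-C5 breaks, while C3-C9 drops to a single bond and C5-C3 rises to a double bond. Nothing in the furan ring is drawn as changing. Three questions remain: how high is the barrier, how long are the two boron-carbon bonds at the saddle point, and where does the transition state stand between the two ends?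

From these structures the forecaster pictured a compact cyclic transition state with boron spanning the allyl unit. The forecaster reasoned that the two fluorines should make boron strongly electrophilic. It thought that the empty orbital on boron should interact with the alkene. The forecaster argued that the furan ring should stabilise positive character at C9 and lower the barrier relative to a plain allylboron shift. The forecaster inferred its barrier figure from those effects. The product was expected to lie uphill because conjugation of the alkene with the furan ring would be lost. The forecaster assumed that the near-symmetry of the allyl framework would keep the two partial boron-carbon bonds similar in length. It concluded that the transition state should be central, with B8-C5 the longer of the two.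

Now the saddle point itself. The optimised structure has a single imaginary frequency of 494i cm-1, and along the path the bonds change in one stage.

A note on convention comes ahead of any energy: what follows is enthalpy at ωB97M-V/def2-TZVP on geometries from B3LYP-D3(BJ)/def2-SVP in the gas phase wherever nothing else is named, with each barrier counted from the minimum at the reactant end of the path. Keeping the structures of the saddle point and of the minima on both sides as B3LYP-D3(BJ)/def2-SVP gave them, the barrier in enthalpy above the minimum at the reactant end of the path in the gas phase is 32.5 kcal/mol at B3LYP-D3(BJ)/def2-SVP, 29.2 kcal/mol at M06-2X/6-311+G(d,p), 27.6 kcal/mol at PBE0-D3(BJ)/def2-SVP, 30.1 kcal/mol at ωB97X-D/def2-SVP and 31.3 kcal/mol at ωB97M-V/def2-TZVP. The blind forecast of 22.0 kcal/mol for the barrier in enthalpy above the minimum at the reactant end of the path at ωB97M-V/def2-TZVP//B3LYP-D3(BJ)/def2-SVP in the gas phase lies 9.3 kcal/mol under the calculated value. For the step as a whole, the calculation gives a reaction energy in enthalpy between the minima at the two ends of the path at ωB97M-V/def2-TZVP//B3LYP-D3(BJ)/def2-SVP in the gas phase that comes to 6.6 kcal/mol.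

Next come the two boron-carbon bonds, beginning with the one that breaks. The computed structures have B8-C5 measuring 1.57 Å at the reactant end of the path, and the saddle point has B8-C5 measuring 1.89 Å at the transition state. The forecast of 2.30 Å for B8-C5 is 0.41 Å longer than the calculated value.

The bond that forms is the next one to look at. The optimised product has B8-C9 measuring 1.58 Å at the product end of the path, and the saddle point has B8-C9 measuring 1.80 Å at the transition state. The forecast of 2.20 Å for B8-C9 is 0.40 Å longer than the calculated value.

Side by side, B8-C5 at the transition state, 1.89 Å, is longer than B8-C9, 1.80 Å. B8-C5 makes up 58% of the stretching of the two forming and breaking bonds in the imaginary mode, and B8-C9 makes up 42% of the stretching of the two forming and breaking bonds in the imaginary mode.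

The last question is how far the bonds have come, and it needs one convention: charges are IAO charges and bond orders are Wiberg bond orders in the IAO basis, at B3LYP-D3(BJ)/def2-SVP. Boron has a charge of 0.74 e on B8 at the reactant end of the path beside a charge of 0.68 e on B8 at the transition state. For the carbon that gives up boron, the pair is a charge of -0.44 e on C5 at the reactant end of the path beside a charge of -0.35 e on C5 at the transition state.

The saddle point carries a bond order of 0.53 for B8-C9 and a bond order of 0.47 for B8-C5. In the carbon frame it carries a bond order of 1.34 for C5-C3 and a bond order of 1.19 for C3-C9. As progress, B8-C9 stands at 57% of its change in bond order, and B8-C5 stands at 52% of its change in bond order. Over the pair, the two forming and breaking bonds have made 55% of their change in bond order on average. The blind forecast that the transition state would be central holds: this is a central transition state.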